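Which bonds does this step change, and where does it stand in its class: `C[C:1]#[N+:9][C-:6](CC#N)[CH:7]=[CH2:5]>>C[C:1]1=[N:9][C:6](CC#N)=[CH:7][CH2:5]1`?

C1 carries a methyl group and is triply bonded to N9; C6, also bonded to N9, carries a cyanomethyl group and a vinyl group made up of C7 and C5, with C5 as the methylene end bearing two hydrogens and C7 bearing one. As drawn, from left to right, this step is a 1,5-electrocyclisation of a C-vinyl nitrile ylide. The reactant is an open chain with a formal positive charge on N9 and a formal negative charge on C6. The product is a five-membered ring holding one nitrogen atom, and it carries no formal charges. On the product side there is one new bond, C1-C5, and no bond is gone. C1-N9 is triple on the left and double on the right. C7-C5 drops to a single bond, and C6-C7 rises to a double bond.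

The energies are electronic, in the gas phase; each reaction energy is taken between the reactant and the product, each at its lowest located minimum; the two levels differ in how the energy is computed, not in the structures: the geometries are those of B3LYP-D3(BJ)/def2-SVP. This step's reaction energy is -43.8 kcal/mol at B3LYP-D3(BJ)/def2-SVP and -43.2 kcal/mol at B3LYP-D3(BJ)/def2-TZVP; that is a shift of +0.6 kcal/mol. In this class, with 99 steps counted, the shift has a median of +1.2 kcal/mol, eight of ten from +0.6 kcal/mol to +1.9 kcal/mol; among those counted, this step lies at the lower end of that span. Given a further step of the class, the reaction energy at B3LYP-D3(BJ)/def2-TZVP is estimated as the one at B3LYP-D3(BJ)/def2-SVP plus 1.2 kcal/mol, usually to within 0.7 kcal/mol (how far that span reaches from its median); such a margin covers the move from one level to the other and says nothing of the error left at the second. For this step the rule yields -43.8 kcal/mol plus 1.2 kcal/mol, that is -42.6 kcal/mol; the value computed at B3LYP-D3(BJ)/def2-TZVP is -43.2 kcal/mol; the two values lie 0.6 kcal/mol apart, inside the margin.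

How often such an estimate holds was counted on some computed cases of the class; for further cases it may hold less often.

This step's reaction energy is better taken from ωB97M-V/def2-TZVP, which on the same geometries gives -53.9 kcal/mol.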